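Look at `[NH:8]=[CH2:9].CC(C)[CH:1]([OH:3])[CH2:2]C>>C[CH2:2][CH2:9][NH2:8].CC(C)[CH:1]=[O:3]` and name the bonds that have to be made and broken: C9-C2 and N8-H3 form, C1-C2 and O3-H3 break. In the same step, C1-O3 rises to a double bond and C9-N8 drops to a single bond. What moves, then? H3 passes from O3 to N8, and C2, with its methyl group, passes from C1 to C9. At the saddle point the reacting atoms form a ring of six atoms: C1, C2, C9, N8, H3 and O3.

Where does that saddle point come from? It was optimised, with the minima on both sides, at B3LYP-D3(BJ)/def2-SVP, and every other level you meet here is a single point on those geometries. Two questions now stand open. How high is the barrier at each level, and how far does each number differ from the one at the geometry's own level?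

The level is B3LYP-D3(BJ)/def2-SVP in the gas phase and the energies are given in electronic energy, unless something else is named; a barrier is counted from the separated molecules. For this step the calculation gives a 51.9 kcal/mol barrier in electronic energy above the separated molecules at B3LYP-D3(BJ)/def2-SVP in the gas phase. The reaction itself carries a reaction energy in electronic energy between the separate, relaxed molecules of the two sides at B3LYP-D3(BJ)/def2-SVP in the gas phase that comes to -10.4 kcal/mol.

Which level next? Keep the basis set and take B3LYP/def2-SVP. Here you find a 58.2 kcal/mol barrier in electronic energy above the separated molecules at B3LYP/def2-SVP//B3LYP-D3(BJ)/def2-SVP in the gas phase. The reaction now shows a reaction energy in electronic energy between the separate, relaxed molecules of the two sides at B3LYP/def2-SVP//B3LYP-D3(BJ)/def2-SVP in the gas phase that comes to -12.4 kcal/mol. And the shift? Set against B3LYP-D3(BJ)/def2-SVP, B3LYP/def2-SVP//B3LYP-D3(BJ)/def2-SVP raises the barrier, counted from the separated molecules, by 6.2 kcal/mol, both in electronic energy in the gas phase.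

Two levels remain, and they share a basis set. Take M06-2X/def2-TZVP now, which yields a 62.9 kcal/mol barrier in electronic energy above the separated molecules at M06-2X/def2-TZVP//B3LYP-D3(BJ)/def2-SVP in the gas phase. For the reaction you have a reaction energy in electronic energy between the separate, relaxed molecules of the two sides at M06-2X/def2-TZVP//B3LYP-D3(BJ)/def2-SVP in the gas phase that comes to -8.0 kcal/mol. Against the geometry's own level, set against B3LYP-D3(BJ)/def2-SVP, M06-2X/def2-TZVP//B3LYP-D3(BJ)/def2-SVP raises the barrier, counted from the separated molecules, by 11.0 kcal/mol, both in electronic energy in the gas phase.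

The last one brings a 63.8 kcal/mol barrier in electronic energy above the separated molecules at ωB97M-V/def2-TZVP//B3LYP-D3(BJ)/def2-SVP in the gas phase. The reaction comes with a reaction energy in electronic energy between the separate, relaxed molecules of the two sides at ωB97M-V/def2-TZVP//B3LYP-D3(BJ)/def2-SVP in the gas phase that comes to -8.7 kcal/mol. What is the shift here? Set against B3LYP-D3(BJ)/def2-SVP, ωB97M-V/def2-TZVP//B3LYP-D3(BJ)/def2-SVP raises the barrier, counted from the separated molecules, by 11.8 kcal/mol, both in electronic energy in the gas phase.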